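What sits on and next to the reacting atoms can be read off the drawing: `C[C:8](=[CH2:9])[C:4](C)=[O:6].C1C[CH:2]=[CH:5]O1>>C[C:8]1=[C:4](C)[O:6][C@H:5]2OCC[C@H:2]2[CH2:9]1`.

The step drawn here, read from left to right, is a hetero-Diels-Alder reaction of a heterodiene with an alkene.

Which atoms does each molecule bring? The heterodiene `[CH2:9]=[C:8](C)[C:4](C)=[O:6]` is an open-chain ketone that supplies the chain C9, C8, C4, O6. C9 is a terminal methylene carbon, C8 and C4 each bear a methyl group, and O6 is the carbonyl oxygen. The alkene `[CH:2]1=[CH:5]OCC1` is a five-membered ring with one oxygen. Its reacting atoms are C2 and C5, each bearing one hydrogen. C5 is bonded to the ring oxygen, and C2 to a ring methylene carbon.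

Which bonds change? Two bonds form: C9-C2 and O6-C5. C8-C4 rises to a double bond. C9-C8 drops to a single bond, C4-O6 drops to a single bond, and C2-C5 drops to a single bond.

What stands on the product side? The one product, `C[C:8]1=[C:4](C)[O:6][C@H:5]2OCC[C@H:2]2[CH2:9]1`, is a fused bicycle. Its new six-membered ring runs O6, C5, C2, C9, C8, C4 and shares C2 and C5 with the five-membered ring. C5 now carries two oxygens, O6 and the ring oxygen. C2 and C5 are both drawn as stereocentres.

Reaction energies are differences between the separate, relaxed molecules of the two sides; the energies are electronic, in the gas phase; the geometries come from B3LYP-D3(BJ)/def2-SVP and stay the same at both levels. For this step the calculation gives a reaction energy of -25.1 kcal/mol at B3LYP/def2-SVP and of -32.1 kcal/mol at B3LYP-D3(BJ)/def2-SVP: the reaction energy shifts by -7.0 kcal/mol. Within the class, over 174 counted steps, the median shift is -6.8 kcal/mol and eight of ten fall between -8.8 kcal/mol and -5.6 kcal/mol; this step, one of those counted, lies inside that span. As to a further step of the class, the estimate of the reaction energy at B3LYP-D3(BJ)/def2-SVP is the value at B3LYP/def2-SVP less 6.8 kcal/mol, allowing 2.0 kcal/mol, that span's farthest reach from its median; the margin is on the shift between the two levels alone, not on how accurate either level is. This step by the rule: -25.1 kcal/mol less 6.8 kcal/mol comes to -31.9 kcal/mol; the value computed at B3LYP-D3(BJ)/def2-SVP is -32.1 kcal/mol, a gap of 0.2 kcal/mol, inside the margin.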